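On seeing `n1c2[C@@H]([N:3](Cc3nc4n(c(ccc4)N4CCN(CC4)C)c3)CC(C)C)CCCc2ccc1.[CH3:4][Br:9]>>CC(C)C[N@+:3](Cc1cn2c(N3CCN(C)CC3)cccc2n1)([C@H]1CCCc2cccnc21)[CH3:4].[Br-:9]` the forecaster thought of charge: two neutral partners should give a pair of ions. What happens here is a halide displacement at carbon by a tertiary amine. N3-C4 forms and C4-Br9 breaks.

How high should the barrier be? The forecaster reasoned that only the attraction between the nascent ammonium centre and bromide would stabilise the separating charges, along with the polarisability of the large substrate. It reasoned that the transition state should be late. The forecaster expected the three groups on N3 to press against the incoming methyl group as N3 became four-coordinate, and that should add to the barrier. The forecaster assumed that the fused bicycle and the piperazine should offset some of this by polarisation. It judged the pyridine ring a mild inductive drag on N3. The forecaster concluded with a single figure for the barrier.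

What should the two changing bonds measure? The forecaster reasoned that a late transition state should stretch C4-Br9 clearly beyond its normal value. It expected N3-C4 to stay well above a normal ammonium bond; the groups on N3 should keep it somewhat long.

Now the calculation. The origin of both geometries and energies is a neural network potential named OrbMol v2. The measure is gas-phase free energy (298 K, 1 atm, Grimme's treatment of low modes), from the complex of the two partners, unless noted.

How high is the barrier? The calculation finds a barrier of 29.2 kcal/mol. The blind forecast of 23.0 kcal/mol for the barrier proved 6.2 kcal/mol too low. The barrier is that of a single starting conformer.

How far has each bond changed at the transition state? GFN2-xTB supplied charges and Wiberg bond orders. The two reacting bonds carry a bond order of 0.32 for N3-C4 at the saddle point and a bond order of 0.61 for C4-Br9. By these bond orders, the transition state lies earlier than the forecaster expected.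

What angle do the three reacting atoms make? The computed geometry has N3-C4-Br9 at 174° at the saddle.

How long is the forming bond? The calculated structures show N3-C4 of length 1.50 Å at the end of the path and N3-C4 measuring 2.07 Å at the saddle point. The forecast of 2.05 Å for N3-C4 lay 0.02 Å too short.

And the breaking bond? Here the geometries have C4-Br9 of length 1.94 Å at the path's reactant end and C4-Br9 measuring 2.40 Å in the transition structure. The forecast of 2.55 Å for C4-Br9 came out 0.15 Å too long. The potential approximates ωB97M-V in def2-TZVPD.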